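Student: In `C/[C:4]([CH3:6])=[CH:2]/[CH:7]=[N:8]/c1ccc(C(F)(F)F)cc1>>C[C:4](=[CH2:6])/[CH:2]=[CH:7]\[NH:8]c1ccc(C(F)(F)F)cc1`, how high is the climb, and what does the saddle point look like?

Tutor: The forecaster reasoned that H6 on the methyl carbon C6 would be only weakly activated, and it expected breaking that carbon-hydrogen bond to be costly. Now read the drawing with that thought in mind. C4 carries C6, a second methyl group and a double bond to C2. C2 is joined to C7, and C7 is doubly bonded to N8, which bears the ring with the trifluoromethyl group. In going to the right side, H6-C6 breaks and H6-N8 forms. C6-C4 and C2-C7 each rise to a double bond, while C4-C2 and C7-N8 each drop to a single bond.

The step drawn here, read from left to right, is a [1,5] sigmatropic shift of hydrogen from a methyl group, cis to the imine carbon and facing the lone pair of nitrogen, to the nitrogen of a 1-azadiene, giving a dienamine.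

The forecaster thought the imine nitrogen would be a good acceptor of hydrogen. It reasoned that the aryl ring should help slightly as well. The forecaster judged that such help should trim the cost only a little. The forecaster concluded with one figure for the barrier. The forecaster expected the product to lie above the reactant, since enamines would generally be the less stable tautomer. It reasoned that an uphill step should push the transition state toward the product side. It expected the breaking carbon-hydrogen bond to be well stretched, and it expected the forming nitrogen-hydrogen bond to be fairly short already. The forecaster guessed a value for each of the two distances. The forecaster concluded that the transition state should be late.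

Now for what the calculation gives. Unless something else is named, an energy here is an electronic energy at ωB97M-V/def2-TZVP on geometries from B3LYP-D3(BJ)/def2-SVP in the gas phase, and a barrier is counted from the reactant at its lowest located minimum. For the height of the step, the calculation arrives at a barrier in electronic energy above the reactant at its lowest located minimum at ωB97M-V/def2-TZVP//B3LYP-D3(BJ)/def2-SVP in the gas phase that comes to 29.0 kcal/mol. The blind forecast of 34.0 kcal/mol for the barrier in electronic energy above the reactant at its lowest located minimum at ωB97M-V/def2-TZVP//B3LYP-D3(BJ)/def2-SVP in the gas phase came out 5.0 kcal/mol too high. Between the two ends of the step stands a reaction energy of 2.0 kcal/mol in electronic energy between the separate, relaxed molecules of the two sides at ωB97M-V/def2-TZVP//B3LYP-D3(BJ)/def2-SVP in the gas phase. The path has a single stage.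

Next, follow the hydrogen itself. On the nitrogen side, the path passes through an H6-N8 distance of 1.33 Å at the transition state and arrives at an H6-N8 distance of 1.02 Å at the product end of the path. The blind forecast of 1.28 Å for H6-N8 at the transition state came out 0.05 Å too short, which counts as a hit. On the carbon side, the path sets out from an H6-C6 distance of 1.10 Å at the reactant end of the path and passes through an H6-C6 distance of 1.40 Å at the transition state. The forecast of 1.42 Å for H6-C6 came out 0.02 Å too long, which counts as a hit.

How far has each bond come at the top of the climb? Bond orders are Wiberg bond orders in the IAO basis and charges are IAO charges, at B3LYP-D3(BJ)/def2-SVP. Around the migrating hydrogen, the calculation has a bond order of 0.44 for H6-N8 at the transition state and a bond order of 0.45 for H6-C6. Along the frame, the two bonds drawn double on the right show a bond order of 1.34 for C6-C4 and a bond order of 1.38 for C2-C7. The two drawn single on the right show a bond order of 1.41 for C4-C2 and a bond order of 1.47 for C7-N8. H6-N8 has made 50% of its change in bond order, and H6-C6 has made 53% of its change in bond order. H6-C6 and H6-N8 are about equally far along at the transition state, and the hydrogen transfer has a synchronicity of 0.97 at the transition state. The two forming and breaking bonds have made 51% of their change in bond order on average at the transition state. The blind forecast that the transition state would be late does not hold: the saddle point is central.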